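Which bonds have to be made and broken in `CC(=O)[C@H:8]1[CH:2]=[C:9](C(F)(F)F)[O:4]1>>CC(=O)/[CH:8]=[CH:2]/[C:9](C(F)(F)F)=[O:4]`? As drawn, O4-C8 breaks, and this is the one bond lost outright. C2-C8 rises to a double bond, O4-C9 rises to a double bond, and C9-C2 drops to a single bond. The reactant holds a four-membered ring, and the product is an open chain. The trifluoromethyl group stands on C9, and the non-reacting carbonyl group stands on C8.

The step drawn here, read from left to right, is a four-electron ring opening of a 2H-oxete.

How high is the pass between these two structures? The question splits at once. Which kind of energy is meant, and from which starting point is the count made?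

What is the first number to place? The setting, unless another is named: electronic energy, ωB97M-V/def2-TZVP//B3LYP-D3(BJ)/def2-SVP, the gas phase, with a barrier measured from the reactant at its lowest located minimum. For this ring opening, the calculation gives a barrier that comes to 29.2 kcal/mol above the reactant at its lowest located minimum, in electronic energy at ωB97M-V/def2-TZVP//B3LYP-D3(BJ)/def2-SVP in the gas phase.

What happens to that number once the vibrations of the molecule enter? With zero-point energy included, the saddle point has a barrier that comes to 27.4 kcal/mol above the reactant at its lowest located minimum, in electronic energy with zero-point energy at ωB97M-V/def2-TZVP//B3LYP-D3(BJ)/def2-SVP in the gas phase. As a shift, going from electronic energy to electronic energy with zero-point energy at B3LYP-D3(BJ)/def2-SVP in the gas phase lowers the barrier, counted from the reactant at its lowest located minimum, by 1.8 kcal/mol.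

And the next kind of energy? Enthalpy gives a barrier that comes to 27.5 kcal/mol above the reactant at its lowest located minimum, in enthalpy at ωB97M-V/def2-TZVP//B3LYP-D3(BJ)/def2-SVP in the gas phase.

Where does free energy place the same saddle point? The harmonic treatment yields a barrier that comes to 27.0 kcal/mol above the reactant at its lowest located minimum, in free energy (harmonic, 1 atm) at ωB97M-V/def2-TZVP//B3LYP-D3(BJ)/def2-SVP in the gas phase. Written as a shift, going from electronic energy to free energy (harmonic, 1 atm) at B3LYP-D3(BJ)/def2-SVP in the gas phase lowers the barrier, counted from the reactant at its lowest located minimum, by 2.2 kcal/mol.

Does the treatment of the low modes matter here? With the low modes after Grimme, the calculation has a barrier that comes to 27.1 kcal/mol above the reactant at its lowest located minimum, in free energy (low modes after Grimme, 1 atm) at ωB97M-V/def2-TZVP//B3LYP-D3(BJ)/def2-SVP in the gas phase.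

What remains is the standard state. The standard state of a free energy for dissolved species is the fixed concentration at which each species is taken when that free energy is quoted. Taken at that state, the harmonic treatment comes to a barrier that comes to 27.0 kcal/mol above the reactant at its lowest located minimum, in free energy (harmonic, 1 M) at ωB97M-V/def2-TZVP//B3LYP-D3(BJ)/def2-SVP in the gas phase. The low modes after Grimme at that state give a barrier that comes to 27.1 kcal/mol above the reactant at its lowest located minimum, in free energy (low modes after Grimme, 1 M) at ωB97M-V/def2-TZVP//B3LYP-D3(BJ)/def2-SVP in the gas phase.

From where does the count start? The left side of the drawing holds one molecule. The ring opening of this one molecule has a barrier that comes to 29.2 kcal/mol above the minimum at the reactant end of the path, in electronic energy at ωB97M-V/def2-TZVP//B3LYP-D3(BJ)/def2-SVP in the gas phase.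

Where does the step lead? The open chain lies at the end of the path.

The step has a -24.1 kcal/mol reaction energy between the minima at the two ends of the path, in electronic energy at ωB97M-V/def2-TZVP//B3LYP-D3(BJ)/def2-SVP in the gas phase.

Another level gives a -28.6 kcal/mol reaction energy between the minima at the two ends of the path, in electronic energy at B3LYP-D3(BJ)/def2-SVP in the gas phase.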